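Two bonds have to be made in `COC(=O)[C:4](C)=[N+:7]=[N-:2].CC(=O)OC[C:6]#[C:3]C>>COC(=O)[C@:4]1(C)[N:7]=[N:2][C:3](C)=[C:6]1COC(C)=O`: C4-C6 and N2-C3. No bond is drawn as breaking outright, and neither partner loses an atom. C4-N7, drawn double in the reactant, drops to a single bond. C6-C3, drawn triple in the reactant, is drawn double in the product. N7-N2 is drawn double on both sides. C4 carries a methyl group and the ester group; N7 is the central nitrogen with the formal positive charge, and N2 the terminal nitrogen with the formal negative charge. C3 carries a methyl group, and C6 carries a methylene group that leads to the acetate oxygen. The drawing joins the diazo carbon C4 to C6 and the terminal nitrogen N2 to C3. The two new bonds close a ring of five atoms. In the product C4 holds four different groups: the ester group, the methyl group, N7 and C6.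

The step drawn here, read from left to right, is a 1,3-dipolar cycloaddition of a diazo compound to an alkyne.

The distances to read along the path are C4-C6 and N2-C3, each with its bond order. For the energies, the level is B3LYP-D3(BJ)/def2-SVP in the gas phase, the energies are given in electronic energy and a barrier is counted from the complex of the two partners, unless something else is named. By bond order is meant the Wiberg bond order in the IAO basis. The path has a single stage.

Take C4-C6 and N2-C3 on the climb: 25% into the stretch of the path in which the bonds change, the electronic energy at B3LYP-D3(BJ)/def2-SVP in the gas phase stands at 21.2 kcal/mol above the complex of the two partners; C4-C6 is 2.39 Å long (bond order 0.17), N2-C3 is 2.31 Å long (0.19).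

How high does the path climb on the way to forming C4-C6 and N2-C3? The calculation gives a barrier that comes to 22.4 kcal/mol above the complex of the two partners, in electronic energy at B3LYP-D3(BJ)/def2-SVP in the gas phase. Beside it stands a barrier that comes to 23.9 kcal/mol above the complex of the two partners, in electronic energy at ωB97M-V/def2-TZVP//B3LYP-D3(BJ)/def2-SVP in the gas phase.

Where on the stretch that forms C4-C6 and N2-C3 does the transition state lie? 35% of the stretch of the path in which the bonds change lies before the transition state. How far have C4-C6 and N2-C3 changed in bond order at that point? The two forming bonds have made 27% of their change in bond order at the transition state, on average: by that measure (under 40% early, over 60% late) it is early; where it lies on the way, in per cent of the stretch, is another measure. The transition state is s-trans: the non-reacting carbonyl group on C4 has its oxygen on the side of its bond to C4 away from the double bond C4-N7.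

Now C4-C6 and N2-C3 once more: 49% into the stretch of the path in which the bonds change, the electronic energy at B3LYP-D3(BJ)/def2-SVP in the gas phase stands at 19.4 kcal/mol above the complex of the two partners; C4-C6 is 2.13 Å long (bond order 0.46), N2-C3 is 2.05 Å long (0.48).

From the point at 49% of that stretch the energy has 57.8 kcal/mol yet to fall to the minimum at the product end of the path. The step has a reaction energy that comes to -38.4 kcal/mol between the minima at the two ends of the path, in electronic energy at B3LYP-D3(BJ)/def2-SVP in the gas phase.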